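Which bonds change in the step `Clc1ccc([CH:4]=[N+:5]=[N-:6])cc1.C[C:2]1=[CH:3]C1>>C[C@@:2]12C[C@@H:3]1[C@@H:4](c1ccc(Cl)cc1)[N:5]=[N:6]2`, and what barrier belongs to it?

As drawn, from left to right, this step is a 1,3-dipolar cycloaddition of a diazo compound to an alkene.

Of the bonds to be made and changed, C4-C3 forms, N6-C2 forms, C4-N5 drops to a single bond and C3-C2 drops to a single bond. Two bonds form in all, and none of the drawn bonds breaks.

The diazo compound is a chain of three atoms: C4, N5 and N6. C4 is doubly bonded to N5 and bears one hydrogen and a phenyl ring with a chlorine para to C4. N5 is doubly bonded to N6 and carries the formal positive charge. N6 is the terminal atom and carries the formal negative charge.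

The alkene is a methylcyclopropene: a three-membered ring of C2, C3 and an unlabelled methylene carbon, with the double bond between C2 and C3. C2 bears a methyl group and C3 bears one hydrogen. The carbon end of the chain, C4, joins the hydrogen-bearing C3, and the nitrogen end, N6, joins the methyl-bearing C2.

In the product a new ring runs through C2, C3, C4, N5 and N6 and shares the bond between C2 and C3 with the three-membered ring. C2 now bears N6 beside its methyl group, C3 bears C4 beside its hydrogen, and C4 keeps its hydrogen and its chlorophenyl ring. N5 and N6 are joined by a double bond here as in the diazo compound, and the formal charges are gone. C2, C3 and C4 are drawn as stereocentres of defined configuration.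

Gas phase, electronic energies, barriers from the separated molecules; the geometries come from B3LYP-D3(BJ)/def2-SVP.

At M06-2X/def2-TZVP this step's barrier is 13.0 kcal/mol, at ωB97M-V/def2-TZVP 11.2 kcal/mol: a move by -1.8 kcal/mol.

Its class, 633 steps computed alike, has a median of -1.5 kcal/mol for that change, with eight of ten from -2.0 kcal/mol to -0.9 kcal/mol: this step lies inside that span.

What to allow for on a next step of this class computed alike: 0.6 kcal/mol around the barrier at M06-2X/def2-TZVP with the class's median added, as in eight of ten or more of these steps.

For this step too the sum came within the allowance: 11.5 kcal/mol, 0.3 kcal/mol from its barrier at ωB97M-V/def2-TZVP.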